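`CO[C:5]1=[N:3][C@H:4](C2OCCO2)[CH2:1]1>>CO[C:5](/[N:3]=[CH:4]/C1OCCO1)=[CH2:1]`

`CO[C:5]1=[N:3][C@H:4](c2cccc(F)c2)[CH2:1]1>>CO[C:5](/[N:3]=[CH:4]/c1cccc(F)c1)=[CH2:1]`

The two reactions drawn here belong to one class: read from left to right, each is a four-electron ring opening of a 1-azetine.

Both members share one frame. Each reactant is a four-membered ring of three carbons and one nitrogen, with a methoxy group on the ring carbon that is double-bonded to the nitrogen. By label, C5 bears the methoxy group and is double-bonded to N3; N3 is singly bonded to C4, C4 to the methylene carbon C1, and C1 back to C5. In both reactions C1-C4 breaks and the ring opens; no two atoms become newly bonded. In the same step, C5-N3 drops to a single bond, while C1-C5 and N3-C4 each rise to a double bond. The one group that changes sits directly on C4, an end of the breaking bond; C4 also holds one hydrogen and is a stereocentre in each reactant. In the 1,3-dioxolan-2-yl member, that group is a five-membered ring with two oxygens, attached through the carbon between them. In the 3-fluorophenyl member, it is a benzene ring with a fluorine meta to the point of attachment. Each product is an open chain running from the methylene end through C5 and N3 to C4, with the methoxy group and the changed group on their original carbons.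

At 1.0 kcal/mol or less a gap counts as too close to call; either member's barrier starts from the reactant at its lowest located minimum; the geometries come from B3LYP-D3(BJ)/def2-SVP for both levels; all barriers here are electronic energies in the gas phase.

The barriers at B3LYP/def2-SVP are 37.3 kcal/mol for the 1,3-dioxolan-2-yl member and 28.9 kcal/mol for the 3-fluorophenyl member; the 3-fluorophenyl member's is the lower by 8.4 kcal/mol.

At B3LYP-D3(BJ)/def2-SVP, the 1,3-dioxolan-2-yl member has a barrier of 38.1 kcal/mol and the 3-fluorophenyl member one of 29.0 kcal/mol, a gap of 9.1 kcal/mol with the 3-fluorophenyl member as the lower.

The change from B3LYP/def2-SVP to B3LYP-D3(BJ)/def2-SVP moves the 1,3-dioxolan-2-yl member's barrier by +0.8 kcal/mol and the 3-fluorophenyl member's by +0.1 kcal/mol; the 3-fluorophenyl member's barrier less the 1,3-dioxolan-2-yl member's makes a gap of -8.4 kcal/mol before the change and of -9.1 kcal/mol after, a move of 0.7 kcal/mol.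

Taking the counted pairs of the class together, 399 pairs of 336 reactions, the sizes of the moves have these medians: 0.3 kcal/mol for a barrier, 0.2 kcal/mol for a gap; for eight of ten gaps the move is 0.8 kcal/mol or less; counted over the 266 pairs whose gap is called at B3LYP/def2-SVP: the same order at B3LYP-D3(BJ)/def2-SVP in 254, the other order in none, too close to call in 12; this pair is one of those counted.

Where a further pair of the class comes in, the gap at B3LYP-D3(BJ)/def2-SVP is usually found within 0.8 kcal/mol of the gap at B3LYP/def2-SVP; a barrier by itself moves by 0.3 kcal/mol in the median, more than a gap (0.2 kcal/mol) but less than twice as far; what is counted is how the change of level carries through a pair, not the error of either level.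

This pair's gap moves by 0.7 kcal/mol, within the 0.8 kcal/mol that eight of ten keep; the order of the two holds, with the 3-fluorophenyl member the lower at B3LYP/def2-SVP as at B3LYP-D3(BJ)/def2-SVP.

How often such an estimate holds was counted on some computed cases of the class; for further cases it may hold less often.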